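`Br[C:2]#[N+:8][O-:1].COB(OC)/[CH:7]=[CH:9]/C`

I start with five atoms: O1, N8, C2, C7 and C9. At the saddle point they form the ring in which the bonds change. Here is the step as drawn: `Br[C:2]#[N+:8][O-:1].COB(OC)/[CH:7]=[CH:9]/C>>COB(OC)[C@H:7]1[C:2](Br)=[N:8][O:1][C@@H:9]1C`.

I read the left side. C2 carries the bromine and is drawn triple to N8. N8 bears the plus charge and holds O1, which bears the minus charge. In the second molecule, C7 carries boron with its two methoxy groups, C9 carries the methyl group, and C7 and C9 share a double bond.

Now the right side. Two bonds form: C2-C7 and O1-C9. C7-C9 drops to a single bond. C2-N8 is drawn double here. The bromine stays on C2, and the boron stays on C7.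

The step drawn here, read from left to right, is a 1,3-dipolar cycloaddition of a nitrile oxide to an alkene.

I commit to one set of structures. The saddle point and the minima on both sides were optimised at B3LYP-D3(BJ)/def2-SVP in the gas phase. Those structures stay fixed, and every other level is a single point on them.

Two questions are open. How high is the saddle point above the separated molecules? And what number does each level put on it?

Energies are given in electronic energy at B3LYP-D3(BJ)/def2-SVP in the gas phase and a barrier is counted from the separated molecules, unless something else is named.

I begin with the geometry's own level. There the calculation has a barrier of 2.4 kcal/mol at B3LYP-D3(BJ)/def2-SVP in the gas phase, in electronic energy, above the separated molecules.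

Next I turn to a second level, B3LYP/6-31G(d). A single point gives a barrier of 8.8 kcal/mol at B3LYP/6-31G(d)//B3LYP-D3(BJ)/def2-SVP in the gas phase, in electronic energy, above the separated molecules.

Then I keep that basis set and take the third level. Its single point gives a barrier of 0.2 kcal/mol at B3LYP-D3(BJ)/6-31G(d)//B3LYP-D3(BJ)/def2-SVP in the gas phase, in electronic energy, above the separated molecules. For that level I also have a second zero, the complex of the two partners. From there the calculation has a barrier of 7.3 kcal/mol at B3LYP-D3(BJ)/6-31G(d)//B3LYP-D3(BJ)/def2-SVP in the gas phase, in electronic energy, above the complex of the two partners. Keep basis-set superposition in mind: with a double-zeta basis, partners that sit close use each other's basis functions, so the complex and the saddle point both come out a few kcal/mol too low relative to the separated molecules.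

Now the whole step, from the two molecules on the left to the ring compound on the right. What does each level give for it? I keep the same order. The geometry's own level has a -51.3 kcal/mol reaction energy at B3LYP-D3(BJ)/def2-SVP in the gas phase, in electronic energy, between the separate, relaxed molecules of the two sides. The next single point gives a -48.7 kcal/mol reaction energy at B3LYP/6-31G(d)//B3LYP-D3(BJ)/def2-SVP in the gas phase, in electronic energy, between the separate, relaxed molecules of the two sides. The third level gives a -56.6 kcal/mol reaction energy at B3LYP-D3(BJ)/6-31G(d)//B3LYP-D3(BJ)/def2-SVP in the gas phase, in electronic energy, between the separate, relaxed molecules of the two sides.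

One question is left. How far does each single-point barrier stand from the barrier at the geometry's own level? I take the levels in the same order.

Set against B3LYP-D3(BJ)/def2-SVP, B3LYP/6-31G(d)//B3LYP-D3(BJ)/def2-SVP raises the barrier, counted from the separated molecules, by 6.4 kcal/mol; both barriers are in electronic energy in the gas phase.

That leaves the third level. Set against B3LYP-D3(BJ)/def2-SVP, B3LYP-D3(BJ)/6-31G(d)//B3LYP-D3(BJ)/def2-SVP lowers the barrier, counted from the separated molecules, by 2.2 kcal/mol; both barriers are in electronic energy in the gas phase.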